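`c1ccc([C:7]2=[CH:2][C:9](=[O:6])[C:10](=[O:5])[O:4]2)c(C2OCCO2)c1>>c1ccc([C:7]([CH:2]=[C:9]=[O:6])=[O:4])c(C2OCCO2)c1.[C-:10]#[O+:5]`

`c1ccc(-c2ccccc2[C:7]2=[CH:2][C:9](=[O:6])[C:10](=[O:5])[O:4]2)cc1>>c1ccc(-c2ccccc2[C:7]([CH:2]=[C:9]=[O:6])=[O:4])cc1.[C-:10]#[O+:5]`

The two reactions drawn here belong to one class: read from left to right, each is a loss of carbon monoxide from a furan-2,3-dione to an alpha-oxoketene.

The 1,3-dioxolan-2-yl member and the phenyl member start from the same five-membered ring of O4, C7, C2, C9 and C10. In this ring, C7 is double-bonded to C2, O4 joins C7 to C10, and C9 and C10 are adjacent carbonyl carbons carrying O6 and O5. C2 bears one hydrogen, and C7 bears a benzene ring. Two bonds break, O4-C10 and C10-C9, and none forms. C10 leaves with O5 as carbon monoxide, one of the two products, and C10-O5 rises to a triple bond. In the open chain that remains, the other product, O4-C7 rises to a double bond, C2-C7 drops to a single bond and C9-C2 rises to a double bond. This alpha-oxoketene has a ketone carbon at C7 and a ketene unit of C2, C9 and O6.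

The one change lies on the benzene ring, at the carbon next to the one bearing C7. There the 1,3-dioxolan-2-yl member carries a 1,3-dioxolan-2-yl group, a saturated five-membered ring attached through the carbon between its two oxygens, and the phenyl member carries a phenyl group. This group stands on no atom that loses or gains a bond and on no atom next to one: two carbons of the benzene ring lie between its point of attachment and C7.

No lower barrier is named where the two lie within 1.0 kcal/mol; no structure is optimised anew in the solvent model: the geometries are the gas-phase ones; electronic energy and the level B3LYP-D3(BJ)/def2-SVP hold for every barrier here; the zero of both barriers is the reactant at its lowest located minimum.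

In the gas phase the barrier is 29.9 kcal/mol for the 1,3-dioxolan-2-yl member and 28.6 kcal/mol for the phenyl member; between the two lies a gap of 1.3 kcal/mol, the phenyl member being the lower.

The 1,3-dioxolan-2-yl member comes to a barrier of 31.4 kcal/mol in a conductor-like polarizable continuum model of toluene, the phenyl member to one of 30.2 kcal/mol: the phenyl member has the lower one, by 1.2 kcal/mol.

The barriers move by +1.5 kcal/mol for the 1,3-dioxolan-2-yl member and by +1.6 kcal/mol for the phenyl member between the gas phase and the conductor-like model of toluene; the phenyl member's barrier less the 1,3-dioxolan-2-yl member's makes a gap of -1.3 kcal/mol before the change and of -1.2 kcal/mol after, a move of 0.1 kcal/mol.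

Taking the counted pairs of the class together, 345 pairs of 238 reactions, by size, the median move is 1.6 kcal/mol for a barrier and 0.2 kcal/mol for a gap, and eight gaps of ten move by 0.5 kcal/mol or less; counted over the 196 pairs whose gap is called in the gas phase: the same order in the conductor-like model of toluene in 185, the other order in none, too close to call in 11; this pair is one of those counted.

If a further pair of this class is in question, the gap in the conductor-like model of toluene is usually found within 0.5 kcal/mol of the gap in the gas phase; the barriers themselves move at least twice as far: 1.6 kcal/mol in the median against 0.2 kcal/mol; these numbers leave aside how near the continuum model comes to the truth.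

This pair's gap moves by 0.1 kcal/mol, within the 0.5 kcal/mol that eight of ten keep; the phenyl member has the lower barrier in the gas phase and in the conductor-like model of toluene alike: the order holds.

How often such an estimate holds was counted on some computed cases of the class; for further cases it may hold less often.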